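`C[C:10]1=[C:3](Br)[C:8](=O)[C:1](=[O:4])[N:9]1C>>C/[C:10]([C:3](Br)=[C:8]=O)=[N:9]\C.[C-:1]#[O+:4]`

`CCOC(=O)[C:3]1=[C:10](C)[N:9](C)[C:1](=[O:4])[C:8]1=[O:6]>>CCOC(=O)[C:3](/[C:10](C)=[N:9]/C)=[C:8]=[O:6].[C-:1]#[O+:4]`

Each of the two reactions drawn here, read from left to right, is a loss of carbon monoxide from a pyrrole-2,3-dione to an imidoylketene.

The single change between the two structures is the group on C3: a bromine atom in the bromo member, an ethoxycarbonyl group, bound through its carbonyl carbon, in the ethoxycarbonyl member. Each reactant is a five-membered ring of four carbons and one nitrogen, with two neighbouring ring carbonyl groups. In both members, N9 and C10 each carry a methyl group, and C3 and C10 share the ring double bond. C1 is the carbonyl carbon bound to N9 and carries O4; C8 is the carbonyl carbon bound to C3. Two bonds break in each reaction, N9-C1 and C1-C8, and no bond forms. C1 leaves the ring with O4. In the remaining chain, N9-C10 rises to a double bond, C3-C10 drops to a single bond and C8-C3 rises to a double bond; in the leaving fragment, C1-O4 rises to a triple bond. The changed group stands on C3, an atom that forms and breaks no bond as drawn and is the direct neighbour of C8, which loses its bond to C1. The products are carbon monoxide and an open-chain imidoylketene that keeps the group on C3.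

The zero of both barriers is the reactant at its lowest located minimum; gaps of 1.0 kcal/mol or less are left uncalled; the barriers are given at B3LYP-D3(BJ)/def2-SVP, in the gas phase, all of them; one set of geometries, from B3LYP-D3(BJ)/def2-SVP, serves both kinds of energy, and the harmonic frequencies come from there too; a free energy here means 298.15 K and an ideal gas at 1 atm for every molecule. The barriers in electronic energy are 50.7 kcal/mol for the bromo member and 48.1 kcal/mol for the ethoxycarbonyl member; the ethoxycarbonyl member's is the lower by 2.6 kcal/mol. The bromo member comes to a barrier of 45.3 kcal/mol in free energy, the ethoxycarbonyl member to one of 43.3 kcal/mol, a gap of 2.0 kcal/mol with the ethoxycarbonyl member as the lower. Between electronic energy and free energy the two barriers move by -5.4 kcal/mol (the bromo member) and -4.8 kcal/mol (the ethoxycarbonyl member); taken as the ethoxycarbonyl member's barrier less the bromo member's, the gap is -2.6 kcal/mol in electronic energy and -2.0 kcal/mol in free energy, a move of 0.6 kcal/mol. Taking the counted pairs of the class together, 218 pairs of 155 reactions, a single barrier moves by a median of 4.6 kcal/mol, the gap of a pair by a median of 0.3 kcal/mol, signs left aside; eight of ten gaps stay within 0.7 kcal/mol; of the 152 pairs whose gap is called in electronic energy, the order in free energy is the same in 146, the reverse in none and too close to call in 6; this pair is among those counted. As for a further pair of this class, the gap in electronic energy carries over to free energy as it is, within 0.7 kcal/mol in eight cases of ten; a single barrier is another matter: its median move, 4.6 kcal/mol, is at least twice the gap's, 0.3 kcal/mol; what is counted is what the change of the kind of energy does to a pair's gap, not the error of the harmonic treatment. For this pair the gap's move is 0.6 kcal/mol: within the 0.7 kcal/mol that covers eight cases of ten; the ethoxycarbonyl member has the lower barrier in electronic energy and in free energy alike: the order holds.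

How often such an estimate holds was counted on some computed cases of the class; for further cases it may hold less often.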